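Both reactants are six-membered lactones, `N#CC[C:5]1=[C:6](C(F)(F)F)[CH2:1][O:8][C:7](=O)[CH2:9]1` and `COc1ccc([C:5]2=[C:6](C(F)(F)F)[CH2:1][O:8][C:7](=O)[CH2:9]2)cc1`, and they differ in one group. The ring runs C5, C6, C1, O8, C7, C9 and back to C5, with a double bond between C5 and C6, a trifluoromethyl group on C6 and the carbonyl group at C7. The varied group sits on C5: cyanomethyl in one member, 4-methoxyphenyl in the other. In the fragmentation, C9-C7 and C1-O8 break and carbon dioxide leaves. C9-C5 and C6-C1 rise to double bonds, C5-C6 drops to a single bond, and O8-C7 rises to a double bond. The varied group thus stands on a central carbon of the forming diene, next to C9, an end of a breaking bond.

The forecaster pictured a pericyclic transition state with the carbon-oxygen bond ahead of the carbon-carbon bond. It reasoned that positive character would build on C1, C6 and C5 while the leaving fragment would carry negative character. The trifluoromethyl group would disfavour that polarization equally in both members. The forecaster argued that the 4-methoxyphenyl group would donate directly onto C5 and would conjugate with the developing diene. The cyanomethyl group should offer only the stabilization of an alkyl group and should mildly disfavour positive character at C5 by its inductive pull. The forecaster expected the 4-methoxyphenyl member to have the lower barrier and guessed a size for the gap.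

What follows is electronic energy at ωB97M-V/def2-TZVP on geometries from B3LYP-D3(BJ)/def2-SVP in the gas phase wherever nothing else is named, with each barrier counted from the reactant at its lowest located minimum. The blind forecast that the 4-methoxyphenyl member would have the lower barrier holds: the barrier in electronic energy above the reactant at its lowest located minimum at ωB97M-V/def2-TZVP//B3LYP-D3(BJ)/def2-SVP in the gas phase for the cyanomethyl member, 45.6 kcal/mol, is higher than that for the 4-methoxyphenyl member, 43.3 kcal/mol. Turning to the size of the gap, the blind forecast of 2.5 kcal/mol for the gap by which the 4-methoxyphenyl member would lie below the other, both barriers taken in electronic energy above the reactant at its lowest located minimum at ωB97M-V/def2-TZVP//B3LYP-D3(BJ)/def2-SVP in the gas phase, came out 0.2 kcal/mol too large, which counts as a hit. From one member to the other, the barrier in electronic energy above the reactant at its lowest located minimum at ωB97M-V/def2-TZVP//B3LYP-D3(BJ)/def2-SVP in the gas phase of the 4-methoxyphenyl member lies 2.3 kcal/mol below that of the cyanomethyl member.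

The varied group stands beside C9. The next bond to ask about is C9-C7. C9-C7 at the transition state of the cyanomethyl member, 1.83 Å, is longer than that bond at the transition state of the 4-methoxyphenyl member, 1.73 Å. The other breaking bond is C1-O8, on the carbon joined to C6. C1-O8 at the transition state of the 4-methoxyphenyl member, 2.25 Å, is longer than that bond at the transition state of the cyanomethyl member, 2.09 Å. For how far the bonds have come, bond orders are Wiberg bond orders in the IAO basis, at B3LYP-D3(BJ)/def2-SVP. The mean share of their change in bond order that the two breaking bonds have made at the transition state of the cyanomethyl member, 54%, and that at the transition state of the 4-methoxyphenyl member, 53%, are about the same. Bond by bond, C1-O8 is further along than C9-C7 at the transition state of the cyanomethyl member, and C1-O8 is further along than C9-C7 at the transition state of the 4-methoxyphenyl member. How evenly the two bonds change is given by a synchronicity: the synchronicity at the transition state of the cyanomethyl member, 0.78, is larger than that at the transition state of the 4-methoxyphenyl member, 0.60. Along the path, the transition state is central in both members. The step ends at the diene and carbon dioxide, and the reaction energy in electronic energy between the separate, relaxed molecules of the two sides at ωB97M-V/def2-TZVP//B3LYP-D3(BJ)/def2-SVP in the gas phase for the 4-methoxyphenyl member, 1.8 kcal/mol, is higher than that for the cyanomethyl member, 0.3 kcal/mol. For a second look at the barriers, the barrier in electronic energy above the reactant at its lowest located minimum at B3LYP-D3(BJ)/def2-SVP in the gas phase for the 4-methoxyphenyl member, 36.9 kcal/mol, is lower than that for the cyanomethyl member, 40.3 kcal/mol.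

Does the C1-O8 distance at the transition state go along with the barrier here?

In this pair the lower barrier in electronic energy above the reactant at its lowest located minimum at ωB97M-V/def2-TZVP//B3LYP-D3(BJ)/def2-SVP in the gas phase goes with the longer C1-O8 distance at the transition state.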